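`C[N+:9]([B-:8](F)(F)[CH2:4][C:3](c1cccc(C#N)c1)=[CH2:5])=[CH2:7]`

What does exchanging the 3-cyanophenyl group on C3 for a methyl group do to the barrier of this step and to its transition state?

The ring of atoms in which the bonds change can be read from the 3-cyanophenyl member, `C[N+:9]([B-:8](F)(F)[CH2:4][C:3](c1cccc(C#N)c1)=[CH2:5])=[CH2:7]>>C[N:9]([B:8](F)F)[CH2:7][CH2:5][C:3](c1cccc(C#N)c1)=[CH2:4]`, and from the methyl member, `C[C:3](=[CH2:5])[CH2:4][B-:8](F)(F)[N+:9](C)=[CH2:7]>>C[C:3]([CH2:5][CH2:7][N:9](C)[B:8](F)F)=[CH2:4]`. Start at C5, the methylene end of a carbon-carbon double bond. Go on to C3, the other end of that double bond, then to the methylene carbon C4, then to the boron atom B8, which carries two fluorines, then to N9, and finish at C7, the methylene carbon doubly bonded to N9. The reactant is an open chain, and the reacting atoms form a ring of six atoms at the transition state. In the one step, C5-C7 forms and C4-B8 breaks. C3-C4 rises to a double bond, C5-C3 drops to a single bond, and N9-C7 drops to a single bond.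

The varied group stands on C3. As drawn, C3 neither gains nor loses a bond. It is the neighbour of C5, which gains one, and of C4, which loses one. Two reacting ends therefore lie next to the atom that was changed. What happens to the barrier? And what happens at the neighbouring bonds, C5-C7 and C4-B8?

Energies come next: unless something else is named, an energy here is an electronic energy at ωB97M-V/def2-TZVP on geometries from B3LYP-D3(BJ)/def2-SVP in the gas phase and a barrier is counted from the reactant at its lowest located minimum. In the calculation, going from the 3-cyanophenyl member to the methyl member lowers the barrier in electronic energy above the reactant at its lowest located minimum at ωB97M-V/def2-TZVP//B3LYP-D3(BJ)/def2-SVP in the gas phase by 2.0 kcal/mol, from 18.0 kcal/mol to 16.0 kcal/mol.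

Now the transition state of each member. The six ring atoms of the 3-cyanophenyl member lie in a boat, and those of the methyl member lie in a boat as well. C5 is doubly bonded to C3, the atom with the varied group. The bond to ask about is C5-C7. Then comes C4-B8, at the other neighbour of C3. For both bonds the questions are the same: how long is each, how far has each come, and how evenly do they change? Here by bond order is meant the Wiberg bond order in the IAO basis, at B3LYP-D3(BJ)/def2-SVP. At the saddle points, the two members are about the same in the C5-C7 distance, the C4-B8 distance, the mean share of their change in bond order that the two forming and breaking bonds have made and the synchronicity, all at the transition state.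

Where does each step end? The products are `[CH2:4]=[C:3]([CH2:5][CH2:7][N:9](C)[B:8](F)F)c1cccc(C#N)c1` and `[CH2:4]=[C:3](C)[CH2:5][CH2:7][N:9](C)[B:8](F)F`, with the new double bond at C3-C4 and B8 left with its two fluorines on N9. For these two ends of the path, the reaction energy in electronic energy between the reactant and the product, each at its lowest located minimum at ωB97M-V/def2-TZVP//B3LYP-D3(BJ)/def2-SVP in the gas phase for the 3-cyanophenyl member, -23.8 kcal/mol, and that for the methyl member, -24.3 kcal/mol, are about the same.

A second view of the two barriers ends the answer: the barrier in electronic energy above the reactant at its lowest located minimum at B3LYP-D3(BJ)/def2-SVP in the gas phase for the 3-cyanophenyl member, 13.6 kcal/mol, is higher than that for the methyl member, 12.4 kcal/mol.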